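`COC[C@@H:2]1[CH:8]=[CH:1][CH2:4][S@@:3](=O)[O:7]1`

Which bonds change when the sultine below gives its two products, and what stands on each side of the step? A methoxymethyl group sits on C2 of the reactant `COC[C@@H:2]1[CH:8]=[CH:1][CH2:4][S@@:3](=O)[O:7]1`, and C2 also bears O7, C8 and one hydrogen. At the other end of the reacting atoms, C4 is a methylene group bonded to C1 and S3, and S3 bears O7 and a second oxygen, drawn doubly bonded. The product side is the diene `COC/[CH:2]=[CH:8]/[CH:1]=[CH2:4]` with `O=[S:3]=[O:7]`. The step drawn here, read from left to right, is a retro-hetero-Diels-Alder loss of sulfur dioxide from a sultine to a diene. The sultine is a six-membered ring of four carbons, one sulfur and one oxygen, with its ring double bond between C1 and C8. C2 and S3 are stereocentres in the sultine as drawn. Two bonds break: C4-S3 and C2-O7. The carbons C2, C8, C1 and C4 make up the chain of the diene, and S3 with O7 and the second oxygen makes up sulfur dioxide. Within the chain, C1-C8 drops to a single bond, while C8-C2 and C4-C1 each rise to a double bond. O7-S3 rises to a double bond. The double bond C8-C2 is drawn trans, with the methoxymethyl group on C2 and the vinyl group on C8 on opposite sides, and C4 ends the chain as a methylene end. The geometries come from B3LYP-D3(BJ)/def2-SVP and stay the same at both levels; a reaction energy is the difference between the separate, relaxed molecules of the two sides; electronic energies in the gas phase are used throughout. This step's reaction energy is 7.2 kcal/mol at B3LYP/def2-SVP and 15.5 kcal/mol at B3LYP-D3(BJ)/def2-SVP; that is a shift of +8.3 kcal/mol. Among the 326 steps counted for this class, the same change of level shifts the reaction energy by +7.7 kcal/mol in the median, by +6.0 kcal/mol to +8.9 kcal/mol in eight of ten; among those counted, this step lies inside that span. With a further step of this class in hand, the class's rule gives its reaction energy at B3LYP-D3(BJ)/def2-SVP as the one at B3LYP/def2-SVP plus 7.7 kcal/mol, give or take 1.7 kcal/mol (how far the span above reaches from its median); that margin is on the change of level alone. For this step the rule yields 7.2 kcal/mol plus 7.7 kcal/mol, that is 14.9 kcal/mol; the calculation at B3LYP-D3(BJ)/def2-SVP has 15.5 kcal/mol; 0.6 kcal/mol apart, inside the margin. Oxidised sulfur needs a larger basis than def2-SVP. This step's reaction energy is better taken from ωB97M-V/def2-TZVP, which on the same geometries gives +9.6 kcal/mol.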